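Start with the step as drawn: `C[C:6]1=[CH:7][C@@H:8]2[C:5](=O)[O:11][C@H:3]1[C:1](Br)=[C:9]2C>>C[c:6]1[cH:7][cH:8][c:9](C)[c:1](Br)[cH:3]1.O=[C:5]=[O:11]`. C3 carries a hydrogen and O11, and its neighbours are C6 with a methyl group and C1 with the bromine. C8 carries a hydrogen and the carbonyl carbon C5, and beside it stand C7 and C9, the second with a methyl group. So C5 and O11 form a bridge between C3 and C8. Which bonds must go? Two bonds break, C8-C5 and C3-O11, and on the product side you find a benzene ring and carbon dioxide. As drawn, from left to right, this step is a retro-Diels-Alder loss of carbon dioxide from the bicyclic adduct of a 2-pyrone and an alkyne.

What would you expect from these structures alone? The forecaster reasoned that the electrons of the breaking bonds could flow straight into the ring taking shape. That should ease the climb, yet two sigma bonds would still have to stretch in concert before the ring pays back. For the overall energy, the forecaster expected the new ring and the carbon dioxide to more than repay the cost of those two bonds. It concluded that the step should run clearly downhill.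

How high is the climb, then? Keep one convention in mind: unless something else is named, an energy here is an electronic energy at ωB97M-V/def2-TZVP on geometries from B3LYP-D3(BJ)/def2-SVP in the gas phase, and a barrier is counted from the reactant at its lowest located minimum. On that footing you have a barrier of 20.8 kcal/mol in electronic energy above the reactant at its lowest located minimum at ωB97M-V/def2-TZVP//B3LYP-D3(BJ)/def2-SVP in the gas phase. The blind forecast of 30.0 kcal/mol for the barrier in electronic energy above the reactant at its lowest located minimum at ωB97M-V/def2-TZVP//B3LYP-D3(BJ)/def2-SVP in the gas phase lies 9.2 kcal/mol over the calculated value.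

Which kind of energy do you want, though? So far you have a bare energy, so now bring in the vibrations. The next rung of the ladder carries a barrier of 18.9 kcal/mol in electronic energy with zero-point energy above the reactant at its lowest located minimum at ωB97M-V/def2-TZVP//B3LYP-D3(BJ)/def2-SVP in the gas phase. One rung on, you meet a barrier of 19.1 kcal/mol in enthalpy above the reactant at its lowest located minimum at ωB97M-V/def2-TZVP//B3LYP-D3(BJ)/def2-SVP in the gas phase.

The free energy of activation is the free-energy gap between the saddle point and the reactant, the quantity that enters the rate constant. Here you read a barrier of 18.6 kcal/mol in free energy (harmonic, 1 atm) above the reactant at its lowest located minimum at ωB97M-V/def2-TZVP//B3LYP-D3(BJ)/def2-SVP in the gas phase. Switching the treatment of the low modes brings a barrier of 18.6 kcal/mol in free energy (low modes after Grimme, 1 atm) above the reactant at its lowest located minimum at ωB97M-V/def2-TZVP//B3LYP-D3(BJ)/def2-SVP in the gas phase. Switching the standard state brings a barrier of 18.6 kcal/mol in free energy (harmonic, 1 M) above the reactant at its lowest located minimum at ωB97M-V/def2-TZVP//B3LYP-D3(BJ)/def2-SVP in the gas phase. With both switches you arrive at a barrier of 18.6 kcal/mol in free energy (low modes after Grimme, 1 M) above the reactant at its lowest located minimum at ωB97M-V/def2-TZVP//B3LYP-D3(BJ)/def2-SVP in the gas phase.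

And where does the count begin? The reactant end of the path is a starting point of its own, and from there you have a barrier of 20.8 kcal/mol in electronic energy above the minimum at the reactant end of the path at ωB97M-V/def2-TZVP//B3LYP-D3(BJ)/def2-SVP in the gas phase.

Where does the step lead?

The path ends on a reaction energy in electronic energy between the minima at the two ends of the path at ωB97M-V/def2-TZVP//B3LYP-D3(BJ)/def2-SVP in the gas phase that comes to -44.7 kcal/mol. It also carries a reaction energy in electronic energy between the minima at the two ends of the path at B3LYP-D3(BJ)/def2-SVP in the gas phase that comes to -49.7 kcal/mol. The step shows a reaction energy in electronic energy between the separate, relaxed molecules of the two sides at ωB97M-V/def2-TZVP//B3LYP-D3(BJ)/def2-SVP in the gas phase that comes to -41.1 kcal/mol. The blind forecast of -28.0 kcal/mol for the reaction energy in electronic energy between the separate, relaxed molecules of the two sides at ωB97M-V/def2-TZVP//B3LYP-D3(BJ)/def2-SVP in the gas phase lies 13.1 kcal/mol over the calculated value.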